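`CC1(C)C[C:6](C)(C)[C:7]1(N)[OH:4]`

In the four-membered carbon ring of the reactant, C7 carries a hydroxyl group and an amino group, and its ring neighbour C6 carries two methyl groups; the reaction as drawn is `CC1(C)C[C:6](C)(C)[C:7]1(N)[OH:4]>>CC(C)(C[CH:6](C)C)[C:7](N)=[O:4]`. A carbon-hydrogen bond forms, a carbon-carbon bond breaks, a hydrogen-oxygen bond breaks and a carbon-oxygen single bond becomes a double bond: this step and the other members of its class, steps that start from one molecule, taken from two public data sets and computed anew, share this pattern of bonds. Of a structure only the changing bonds, and which of them have an atom in common, decide on membership; 10 non-hydrogen atoms is the largest member's size. The reactant is one neutral molecule, and its ring holds two atoms beyond C7 and C6: a methylene carbon bonded to C6, and a quaternary carbon bonded to C7 that bears two methyl groups of its own, the two being bonded to each other. The hydroxyl group is O4 with H4 on it. All four bonds of C6 go to carbon, so it bears no hydrogen. C7 has two bonds to carbon and two to heteroatoms, O4 and the amino nitrogen. H4 changes partner in this step: O4-H4 breaks and C6-H4 forms. The ring bond C6-C7 breaks. C7-O4 rises to a double bond. At the saddle point the reacting atoms C6, C7, O4 and H4 form a ring of four atoms. The product holds no ring: it is an open chain that ends in an amide group. C6 now bears the former H4, two methyl groups and the methylene carbon. C7, the end of the chain, now bears the doubly bonded O4, the amino group and the quaternary carbon. In this class one molecule passes through the saddle point; its barriers here are measured from the minimum at the reactant end of the path, at B3LYP-D3(BJ)/def2-SVP, on that level's own geometries and harmonic frequencies, the gas ideal at 1 atm, 298.15 K. A free energy of activation holds more than the electronic barrier: the changes in zero-point energy and thermal enthalpy, and the entropy change times minus the temperature. -4.2 kcal/mol: that is the correction of this step, whose barrier is 52.3 kcal/mol in electronic energy and 48.1 kcal/mol in free energy. The entropy term alone comes to -0.1 kcal/mol: a single molecule keeps its translation and nearly all its rotation on the way to the saddle point. Over 191 counted steps of the class: a median correction of -5.2 kcal/mol, -6.4 kcal/mol to -3.9 kcal/mol for four in five; this step's correction lies inside that range. With 5.2 kcal/mol taken off, the electronic barrier met the barrier in free energy within 1.3 kcal/mol in at least four of five counted steps; the same serves for a further step of the class. Here: 47.1 kcal/mol with the median correction, 48.1 kcal/mol by the calculation: 1.0 kcal/mol apart, inside the margin.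

How often such an estimate holds was counted on some computed cases of the class; for further cases it may hold less often.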